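`C[C:6](=[CH2:7])[N-:9][N+:8]#[C:1]c1cccc(F)c1>>C[C:6]1=[N:9][N:8]=[C:1](c2cccc(F)c2)[CH2:7]1`

`C[C:6](=[CH2:7])[N-:9][N+:8]#[C:1]c1ccccc1Cl>>C[C:6]1=[N:9][N:8]=[C:1](c2ccccc2Cl)[CH2:7]1`

The two reactions shown share their class: either one, taken from left to right as drawn, is a 1,5-electrocyclisation of an N-vinyl nitrile imine.

The 3-fluorophenyl member and the 2-chlorophenyl member share one chain of labelled atoms, C1, N8, N9, C6 and C7, with a methyl group on C6. On the left-hand side of each stands the open chain: C1 is triply bonded to N8, which carries a formal positive charge; N8 is bonded to N9, which carries a formal negative charge; N9 is bonded to C6; and C6 is doubly bonded to the methylene end C7. On the right-hand side of each stands a neutral five-membered ring with two adjacent nitrogen atoms. The new bond is C1-C7, which closes this ring, and no connection between two atoms is gone. C6-C7 drops to a single bond, N9-C6 rises to a double bond, and C1-N8 drops from a triple to a double bond. The changed group is the aryl ring on C1: 3-fluorophenyl in one member, 2-chlorophenyl in the other. On both sides of each reaction, this ring is bonded directly to C1, an atom whose bonds change. Its halogen stands on no such atom: the fluorine is on the meta ring carbon, the chlorine on the ortho ring carbon.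

For both members the reaction energy is taken between the reactant and the product, each at its lowest located minimum, right-hand side less left-hand side; gas phase and electronic energy are common to the four reaction energies; at neither level is a structure relaxed again: reactants and products stand as optimised at B3LYP-D3(BJ)/def2-SVP; lower means further towards the negative; at 1.0 kcal/mol or less apart, two reaction energies are too close to call.

For the reaction energy at M06-2X/def2-TZVP the calculation returns -45.8 kcal/mol for the 3-fluorophenyl member and -43.8 kcal/mol for the 2-chlorophenyl member; the two differ by 2.0 kcal/mol, with the 3-fluorophenyl member the lower.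

The 3-fluorophenyl member's reaction energy at ωB97M-V/def2-TZVP amounts to -52.2 kcal/mol, the 2-chlorophenyl member's to -50.0 kcal/mol: a difference of 2.2 kcal/mol, and the 3-fluorophenyl member lies lower.

The difference, the 2-chlorophenyl member's reaction energy less the 3-fluorophenyl member's, is itself a reaction energy: that of a formal exchange, the 2-chlorophenyl member's reaction run forwards and the 3-fluorophenyl member's run backwards.

Putting ωB97M-V/def2-TZVP in place of M06-2X/def2-TZVP shifts the 3-fluorophenyl member's reaction energy by -6.4 kcal/mol and the 2-chlorophenyl member's by -6.2 kcal/mol; the difference was +2.0 kcal/mol and becomes +2.2 kcal/mol: a change of 0.2 kcal/mol.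

Within the class (86 counted pairs from 59 reactions), a reaction energy shifts by 6.3 kcal/mol in the median, a difference by 0.3 kcal/mol (sizes only); eight in ten differences change by 0.6 kcal/mol at most; ranking is possible at M06-2X/def2-TZVP for 52 pairs: at ωB97M-V/def2-TZVP the ranking comes out the same in 43, opposite in none, too close to call in 9; this pair was itself counted for the class.

In the case of one more pair from this class, take the difference at ωB97M-V/def2-TZVP to be its value at M06-2X/def2-TZVP: within 0.6 kcal/mol of that value eight times out of ten; in 43 of the 52 ranked pairs the lower member stays the same; a difference changes by 0.3 kcal/mol in the median, a reaction energy on its own shifts by 6.3 kcal/mol: at least twice as much; the counts compare one setting with the other and give no verdict on either level.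

For this pair the rule is off by 0.2 kcal/mol, a miss within the 0.6 kcal/mol that covers eight pairs in ten; the ranking is the same both times: the 3-fluorophenyl member lies lower at M06-2X/def2-TZVP and at ωB97M-V/def2-TZVP.

How often such an estimate holds was counted on some computed cases of the class; for further cases it may hold less often.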